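Notes to self, azide plus allene: `O=S(=O)(c1ccccc1)[N:3]=[N+:9]=[N-:5].C=[C:7]=[CH2:1]>>C=[C:7]1[N:3](S(=O)(=O)c2ccccc2)[N:9]=[N:5][CH2:1]1`. Start with what sits where. N3 carries the benzenesulfonyl group, N9 is the middle nitrogen of the azide, and N5 is its bare terminal nitrogen. On the other partner, C7 is the central carbon of the allene, with a double bond on each side. C1 is a plain methylene end, and the third carbon ends up as an exocyclic methylene on C7. N3-C7 and N5-C1 form, closing a five-membered ring of N3, N9, N5, C1 and C7. C7-C1 drops to a single bond, and so does N3-N9. The sulfonyl group stays on N3.

As drawn, from left to right, this step is a 1,3-dipolar cycloaddition of an azide to an alkene.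

The forecaster reasoned that the sulfonyl group pulled electron density out of the azide. It judged the resulting dipole to prefer electron-rich partners. It expected C7 to be unusually reactive because the orthogonal second pi bond would stabilize developing bonding there, a premise that is probably mistaken, since that pi bond cannot overlap with the reacting orbital at C7. The forecaster expected the barrier to sit somewhat under that of a simple unactivated alkene because it judged the allene the better partner. For the reaction energy, the forecaster reasoned that pi bonds were being converted into sigma bonds. The remaining allene pi bond should become an ordinary exocyclic alkene. It expected the new ring and the azide's lost stabilization to hold the release back, and it guessed a clearly exothermic step short of an enormous one.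

How high is the climb? What follows is electronic energy at ωB97M-V/def2-TZVP on geometries from B3LYP-D3(BJ)/def2-SVP in the gas phase, with each barrier counted from the separated molecules, wherever nothing else is named. The climb to the saddle point comes out as a barrier of 20.5 kcal/mol at ωB97M-V/def2-TZVP//B3LYP-D3(BJ)/def2-SVP in the gas phase, in electronic energy, above the separated molecules. The blind forecast of 20.0 kcal/mol for the barrier in electronic energy above the separated molecules at ωB97M-V/def2-TZVP//B3LYP-D3(BJ)/def2-SVP in the gas phase lies 0.5 kcal/mol under the calculated value and counts as a hit.

Next question for these notes: how much does that figure hang on the level of theory? One set of structures, the saddle point and the minima on both sides as optimised at B3LYP-D3(BJ)/def2-SVP, gives a barrier in electronic energy above the separated molecules in the gas phase of 13.9 kcal/mol at B3LYP-D3(BJ)/def2-SVP, 20.0 kcal/mol at B3LYP/6-31G(d), 17.9 kcal/mol at M06-2X/6-31G(d), 22.3 kcal/mol at ωB97X-D/def2-TZVP and 20.5 kcal/mol at ωB97M-V/def2-TZVP. Now set each of the single-point levels against the level that made the geometries, one at a time. For the first, in electronic energy in the gas phase, the change from B3LYP-D3(BJ)/def2-SVP to B3LYP/6-31G(d)//B3LYP-D3(BJ)/def2-SVP raises the barrier, counted from the separated molecules, by 6.1 kcal/mol. For the second, in electronic energy in the gas phase, the change from B3LYP-D3(BJ)/def2-SVP to M06-2X/6-31G(d)//B3LYP-D3(BJ)/def2-SVP raises the barrier, counted from the separated molecules, by 4.0 kcal/mol. For the third, in electronic energy in the gas phase, the change from B3LYP-D3(BJ)/def2-SVP to ωB97X-D/def2-TZVP//B3LYP-D3(BJ)/def2-SVP raises the barrier, counted from the separated molecules, by 8.4 kcal/mol.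

Where does the step lead? The step has a reaction energy of -35.9 kcal/mol at ωB97M-V/def2-TZVP//B3LYP-D3(BJ)/def2-SVP in the gas phase, in electronic energy, between the minima at the two ends of the path. The path shows a reaction energy of -33.2 kcal/mol at B3LYP-D3(BJ)/def2-SVP in the gas phase, in electronic energy, between the minima at the two ends of the path. The calculation finds a reaction energy of -41.1 kcal/mol at ωB97M-V/def2-TZVP//B3LYP-D3(BJ)/def2-SVP in the gas phase, in electronic energy, between the separate, relaxed molecules of the two sides. The blind forecast of -32.0 kcal/mol for the reaction energy in electronic energy between the separate, relaxed molecules of the two sides at ωB97M-V/def2-TZVP//B3LYP-D3(BJ)/def2-SVP in the gas phase lies 9.1 kcal/mol over the calculated value.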